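`FC(F)[C:2]#[CH:6].C[S:3][OH:1]`

Which bonds, C6-H1, C2-S3 or O1-H1, do you have to make, and which do you have to break, in `FC(F)[C:2]#[CH:6].C[S:3][OH:1]>>C[S@:3]([C:2](C(F)F)=[CH2:6])=[O:1]`? As drawn, from left to right, this step is a syn addition of a sulfenic acid to an alkyne over five centres, giving the vinyl sulfoxide. What do you have on the left? One molecule is a terminal alkyne: C2 and C6 share the triple bond, C6 carries one hydrogen, and C2 carries a difluoromethyl group. The other is a sulfenic acid: S3 bears a methyl group and O1, and O1 bears H1. What is new on the right? C2-S3 forms, joining the sulfur to the alkyne carbon that holds the difluoromethyl group, and C6-H1 forms at the terminal carbon. What is gone? O1-H1 breaks, and H1 passes from O1 to C6. The product is one molecule, the vinyl sulfoxide. C2 and C6 now share a double bond, and C6 is a methylene end with two hydrogens. O1 is drawn doubly bonded to S3, which also holds the methyl group and C2, and the drawing gives S3 a defined configuration. The energies are electronic, in the gas phase; a reaction energy is the difference between the separate, relaxed molecules of the two sides; one set of geometries, optimised at B3LYP-D3(BJ)/def2-SVP, serves both levels. This step's reaction energy is -32.7 kcal/mol at M06-2X/def2-TZVP and -35.3 kcal/mol at ωB97M-V/def2-TZVP; the shift is -2.6 kcal/mol. Over 339 counted steps of this class, the shift has a median of -2.9 kcal/mol, eight of ten from -3.4 kcal/mol to -2.5 kcal/mol; among those counted, this step lies inside that span. With a further step of this class in hand, the estimate of the reaction energy at ωB97M-V/def2-TZVP is the value at M06-2X/def2-TZVP less 2.9 kcal/mol, usually to within 0.5 kcal/mol, that span's farthest reach from its median; such a margin covers the move from one level to the other and says nothing of the error left at the second. For this step the rule yields -32.7 kcal/mol less 2.9 kcal/mol, that is -35.6 kcal/mol; at ωB97M-V/def2-TZVP the calculation gives -35.3 kcal/mol; the two values lie 0.3 kcal/mol apart, inside the margin; without the median shift the two values lie 2.6 kcal/mol apart.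

How often such an estimate holds was counted on some computed cases of the class; for further cases it may hold less often.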